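We put two structures on the board: the 2-fluorophenyl member as a whole reaction, `C[N+:7]([C-:5](c1ccccc1F)[CH:1]=[CH2:9])=[CH2:2]>>C[N:7]1[C:5](c2ccccc2F)=[CH:1][CH2:9][CH2:2]1`, and beside it the open chain of the tert-butyl member, `CC(C)(C)[C-:5]([CH:1]=[CH2:9])[N+:7](C)=[CH2:2]`. Let us read the chain atom by atom. C5 carries the formal negative charge and the group that varies. On one side it is bonded to N7, which has the formal positive charge, a methyl group and a double bond to the methylene end C2. On its other side it is bonded to C1, which has a double bond to the methylene end C9.

The drawings tell us what has to happen. C2-C9 forms, N7-C2 drops to a single bond, C1-C9 drops to a single bond, and C5-C1 rises to a double bond. The two members share all of this and differ in one group: 2-fluorophenyl on C5 in one, tert-butyl on C5 in the other. That group stands on neither end of the new bond. Its carbon neighbour C5 is an end of C5-C1, and C5 is also bonded to N7.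

So the questions are open. How high is each barrier? How long is the new bond at each saddle point, and how far has it come? Where does each step end?

For the energies, the level is ωB97M-V/def2-TZVP//B3LYP-D3(BJ)/def2-SVP in the gas phase and the energies are given in electronic energy, unless something else is named; a barrier is counted from the reactant at its lowest located minimum. Now the barrier itself. From the 2-fluorophenyl member to the tert-butyl member the barrier in electronic energy above the reactant at its lowest located minimum at ωB97M-V/def2-TZVP//B3LYP-D3(BJ)/def2-SVP in the gas phase goes down by 5.9 kcal/mol, from 10.6 kcal/mol to 4.7 kcal/mol.

We go to the two transition states and take C2-C9, the bond that closes the ring. Each of its ends stands two bonds from C5. How long is it at the saddle point? C2-C9 at the transition state of the 2-fluorophenyl member, 2.45 Å, is shorter than that bond at the transition state of the tert-butyl member, 2.50 Å.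

And how far has it come? For that question, by bond order is meant the Wiberg bond order in the IAO basis, at B3LYP-D3(BJ)/def2-SVP. Along the path, C2-C9 has covered 30% of the way to its product bond order at the transition state of the 2-fluorophenyl member, while C2-C9 has covered 25% of the way to its product bond order at the transition state of the tert-butyl member. As for where the saddle point lies on the path, the transition state is early in both members.

The chains end as the closed rings `CN1CCC=C1c1ccccc1F` and `CN1CCC=C1C(C)(C)C`. Where do these rings lie in energy against their open chains? The reaction energy in electronic energy between the separate, relaxed molecules of the two sides at ωB97M-V/def2-TZVP//B3LYP-D3(BJ)/def2-SVP in the gas phase for the tert-butyl member, -54.3 kcal/mol, is lower than that for the 2-fluorophenyl member, -44.7 kcal/mol.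

One last look at the barriers, now at the level that gave the geometries. The barrier in electronic energy above the reactant at its lowest located minimum at B3LYP-D3(BJ)/def2-SVP in the gas phase for the 2-fluorophenyl member, 12.0 kcal/mol, is higher than that for the tert-butyl member, 6.3 kcal/mol.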